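`C[C:9](=[O:7])[N:4](c1ccoc1)[Si:2](C)(C)C`

What changes between the two sides of this step, and what does the calculation give for it? N4 of the reactant, `C[C:9](=[O:7])[N:4](c1ccoc1)[Si:2](C)(C)C`, carries three groups: a trimethylsilyl group through Si2, a furan ring through a ring carbon that is not adjacent to the ring oxygen, and the acetyl carbon C9. C9 bears a methyl group and a double bond to O7, so the reactant is an amide with silicon on its nitrogen. The product, `C/[C:9](=[N:4]\c1ccoc1)[O:7][Si:2](C)(C)C`, is a silyl imidate. As drawn, from left to right, this step is a 1,3-shift of a silyl group from nitrogen to oxygen. Reactant and product are isomers, with the same atoms on both sides, and each is neutral as drawn. On the product side Si2-O7 forms, so O7 is bonded to silicon and to C9. Si2-N4 breaks, so N4 has two neighbours where the reactant gave it three: C9 and the furan ring carbon. N4-C9 rises to a double bond. C9-O7 drops to a single bond. As drawn, the furan ring on N4 and the methyl group on C9 lie on the same side of the N4-C9 double bond, with O7 opposite the ring. Both levels are run on one set of geometries, from B3LYP-D3(BJ)/def2-SVP; a reaction energy is the difference between the reactant and the product, each at its lowest located minimum; all energies are electronic energies in the gas phase. The reaction energy of this step is 0.6 kcal/mol at M06-2X/def2-TZVP, 2.0 kcal/mol at ωB97M-V/def2-TZVP; that is a shift of +1.4 kcal/mol. Among the 198 steps counted for this class, shifts run from +0.5 kcal/mol to +1.4 kcal/mol in eight cases of ten, with a median of +0.9 kcal/mol; this step is among those counted and lies at the upper end of that span. As to a further step of the class, the estimate of the reaction energy at ωB97M-V/def2-TZVP is the value at M06-2X/def2-TZVP plus 0.9 kcal/mol, with a margin of 0.5 kcal/mol, that span's farthest reach from its median; that margin is on the change of level alone. Applied to this step, the rule turns 0.6 kcal/mol into 1.5 kcal/mol (plus 0.9 kcal/mol); at ωB97M-V/def2-TZVP the calculation gives 2.0 kcal/mol; the difference, 0.5 kcal/mol, is inside the margin.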